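`CC(C)[C:4]#[N+:7][O-:9].C[C:5](Cl)=[CH2:1]`

An isopropyl group sits on C4, and a methyl group and a chlorine atom share C5, next to the methylene end C1, in the reaction `CC(C)[C:4]#[N+:7][O-:9].C[C:5](Cl)=[CH2:1]>>CC(C)[C:4]1=[N:7][O:9][C@:5](C)(Cl)[CH2:1]1`. The first reactant is a nitrile oxide: C4 is triple-bonded to N7, N7 carries a formal positive charge, and O9, singly bonded to N7, carries a formal negative charge. The atoms C4, N7 and O9 make up a chain with a carbon at one end and an oxygen at the other. The second reactant is an alkene with a double bond between C5 and C1; C1 bears two hydrogens and C5 bears none. Reading the two ends of the chain against the two ends of the alkene, the drawn product pairs C4 with C1 and O9 with C5. The carbon with the isopropyl group thus ends up bonded to the methylene carbon, and the oxygen ends up on the carbon that holds the methyl group and the chlorine. Two bonds form, C4-C1 and O9-C5, and every atom of both reactants appears in the product. In the same step, C4-N7 drops to a double bond and C1-C5 drops to a single bond. The product as drawn bears no formal charges. Its ring holds five atoms, C4, N7, O9, C5 and C1, and the one double bond in that ring joins C4 and N7. C5 is a stereocentre in the product, with O9, C1, the methyl group and the chlorine as its four different substituents. The methyl groups take no part in the bond changes as drawn. At the saddle point the reacting atoms form a ring of five atoms. How high is the barrier to this ring closure?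

Energies are electronic, at B3LYP-D3(BJ)/def2-SVP; the barrier is counted from the complex of the two partners; each number in a solvent rests on single points at the gas-phase geometries and is set against the gas phase; 0.5 kcal/mol or less counts as about the same. For this ring closure the calculation gives a barrier of 17.6 kcal/mol in the gas phase. With the conductor-like model, acetonitrile lowers the barrier by 0.2 kcal/mol; toluene lowers it by 0.1 kcal/mol: both count as about the same as in the gas phase. With SMD, acetonitrile lowers the barrier by 0.6 kcal/mol; toluene lowers it by 0.2 kcal/mol: the second counts as about the same as in the gas phase. The conductor-like model and SMD lie within 0.5 kcal/mol of each other in the barrier, for each solvent. The charges are IAO charges. The labelled atoms are C4, N7 and O9 of the nitrile oxide and C5 and C1 of the alkene: at them C4-C1 and O9-C5 form, C4-N7 drops to a double bond and C1-C5 drops to a single bond, while N7-O9 is drawn single on both sides. At the transition state the labelled atoms bear 0.12 e less charge, signs aside, than at the reactant end of the path. Of every 100 steps computed alike whose labelled atoms bear over 0.10 e less charge, signs aside, at the transition state, acetonitrile in the conductor-like model lowers the barrier in 31, leaves it about the same in 36 and raises it in 33: this step is one of the 36 with about the same barrier; in SMD acetonitrile lowers this step's barrier.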